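`C[C@:4]1(c2cc(F)cc(F)c2)[CH:5]=[CH:3][O:6]1`

The one bond that has to break in this reaction is O6-C4, and no new bond has to be made between atoms that were apart: `C[C@:4]1(c2cc(F)cc(F)c2)[CH:5]=[CH:3][O:6]1>>C/[C:4](c1cc(F)cc(F)c1)=[CH:5]/[CH:3]=[O:6]`. As drawn, from left to right, this step is a four-electron ring opening of a 2H-oxete.

The molecule on the left is a ring of four atoms: C4, C5, C3 and O6, in that order, closed by the bond from O6 back to C4. C4 is the saturated ring carbon. It carries a methyl group and a phenyl ring with two fluorines, each fluorine meta to the carbon bonded to C4. With O6 and C5 these make four different neighbours, so C4 is a stereocentre, and the drawing fixes its configuration. C5 and C3 are joined by the double bond of the ring, and each of them carries one hydrogen. O6 sits between C3 and C4 and bears nothing else.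

O6-C4 is the one bond that breaks, and the ring opens there. O6-C3 rises to a double bond. C5-C4 rises to a double bond. C3-C5 drops to a single bond. Every change lies on a pair of atoms already joined in the ring, and the methyl group, the fluorinated phenyl ring and the two hydrogens stay on the carbons that bear them.

The product is an open-chain unsaturated aldehyde, an isomer of the ring compound. C3 is now the aldehyde carbon, with its hydrogen and its new double bond to O6. The new double bond at C4 joins it to C5, and C4 is a flat alkene carbon bearing the methyl group and the fluorinated phenyl ring. As drawn, the methyl group stands trans to C3 across that bond, and the phenyl ring stands cis to it.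

Counted from the reactant at its lowest located minimum; in this class one molecule passes through the saddle point; all at B3LYP-D3(BJ)/def2-SVP, geometries and harmonic frequencies too, as an ideal gas at 298.15 K and 1 atm. Added here are the changes in zero-point energy and thermal enthalpy and the entropy term, which is minus the temperature times the change in entropy. 22.3 kcal/mol in electronic energy, 20.4 kcal/mol in free energy: a correction of -1.9 kcal/mol. By itself the entropy term is -0.2 kcal/mol: on one molecule's way to the saddle point, translation and nearly all rotation stay as they were. Four in five of 212 counted reactions of the class show a correction from -2.6 kcal/mol to -1.0 kcal/mol, median -1.9 kcal/mol; here it lies inside that range. Among these reactions a correction of -1.9 kcal/mol brought the electronic barrier to the one in free energy, within a margin of 0.9 kcal/mol, in at least four cases in five. For this reaction the median correction gives 20.4 kcal/mol, the computed barrier 20.4 kcal/mol: a gap of 0.0 kcal/mol, inside the margin.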